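On seeing the structures, the forecaster thought of a six-centre fragmentation in a single step. You can check the drawing yourself. The reactant is `C[C:3](N)([O:1][CH2:4][CH3:9])[CH3:7]`. In it C3 carries a methyl group, an amino group, the ethoxy oxygen O1 and the methyl carbon C7. The products are `C[C:3](N)=[CH2:7]`, `[O:1]=[CH2:4]` and `[CH4:9]`. Which bonds must change? C7-H7 breaks, C3-O1 breaks and C4-C9 breaks, while C9-H7 forms. C3-C7 rises to a double bond, and C4-O1 rises to a double bond as well. The reacting atoms H7, C7, C3, O1, C4 and C9 close a ring of six atoms at the transition state.

How high did the forecaster expect the barrier to be? The forecaster reasoned that cleaving a carbon-carbon bond and a carbon-hydrogen bond at a plain methyl carbon should be costly. It reasoned that a hydrogen landing on carbon should get no help from polarity at either side of the transfer. The forecaster held that the amino group was the one real help, since its lone pair could push electron density into C3 as the ether bond stretched. The barrier was still expected to lie above the range of ordinary pericyclic steps.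

What about the geometry? The forecaster argued that the amino group should let the carbon-oxygen cleavage run ahead, so that this bond would be considerably stretched. The bond from C7 to the migrating hydrogen was expected to be partly broken, with the hydrogen pictured roughly equidistant from its two carbons. The forecaster judged that bond making and bond breaking would balance, and it concluded that the transition state would be central.

Now look at the saddle point itself. For the four forming and breaking bonds the calculation gives 1.64 Å for C9-H7 and 1.22 Å for C7-H7 and 2.38 Å for C3-O1 and 2.31 Å for C4-C9 at the transition state. On the two contacts of the hydrogen: C7-H7 at the transition state, 1.22 Å, is shorter than C9-H7, 1.64 Å. So the hydrogen sits nearer to C7 than the forecaster's guess of roughly equal distances had placed it. You also need a convention before reading bond orders: bond orders are Wiberg bond orders in the IAO basis and charges are IAO charges, at B3LYP-D3(BJ)/def2-SVP on the data set's geometries. On how far the two bonds to the hydrogen have come: C9-H7 has made 27% of its change in bond order at the transition state, and C7-H7 has made 34% of its change in bond order. For the two heavy-atom bonds: C3-O1 has made 88% of its change in bond order, and C4-C9 has made 65% of its change in bond order. Across all four, the four forming and breaking bonds have made 54% of their change in bond order on average. Where does the charge sit? The calculation puts a charge of -0.53 e on O1, a charge of -0.60 e on C9 and a charge of 0.28 e on C3.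

Then the energies, and a word on how they are counted: energies are given in electronic energy at B3LYP-D3/TZVP in the gas phase, unless something else is named, and a barrier is counted from the reactant as the data set optimised it on its own. The energies are the RGD1 data set's own, at B3LYP-D3/TZVP; the set assigned the saddle point to this reaction with a trained classifier and reports no path followed from it at a DFT level; bond orders and charges are ours, at B3LYP-D3(BJ)/def2-SVP on the data set's geometries. For the climb the calculation gives a barrier of 77.0 kcal/mol in electronic energy at B3LYP-D3/TZVP in the gas phase (above the reactant as the data set optimised it on its own). Between the two sides it gives a reaction energy of 28.7 kcal/mol in electronic energy at B3LYP-D3/TZVP in the gas phase (between the molecules of the two sides, each as the data set optimised it on its own). For the way back it gives a reverse barrier of 48.3 kcal/mol in electronic energy at B3LYP-D3/TZVP in the gas phase (above the separate products, each as the data set optimised it on its own).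

So what became of each guess? On the height: the blind forecast of 63.0 kcal/mol for the barrier in electronic energy at B3LYP-D3/TZVP in the gas phase (above the reactant as the data set optimised it on its own) came out 14.0 kcal/mol too low. On the bond from C7 to the hydrogen: the blind forecast of 1.38 Å for C7-H7 at the transition state came out 0.16 Å too long. On the ether bond: the forecast of 2.05 Å for C3-O1 came out 0.33 Å too short. On the character of the saddle point: the blind forecast that the transition state would be central holds: this is a central transition state.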